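How high is the barrier of the step `Cc1ccc(-[n:7]2[n:5][n:1][c:3](C)[n:4]2)cc1>>Cc1ccc([N-:7][N+:4]#[C:3]C)cc1.[N:5]#[N:1]` at each level of theory applied to it, and how far does each level shift that barrier from its value at the level of the geometry?

Two bonds have to break, C3-N1 and N7-N5, and no bond has to form between atoms that start apart. C3-N4 is a ring bond of the reactant and is drawn as a triple bond in the product. N5-N1 is also a ring bond of the reactant and is drawn as the triple bond of dinitrogen. The five ring atoms are N7, N5, N1, C3 and N4; N7 carries a benzene ring and C3 carries a methyl group. In the product, N7 bears a formal negative charge and N4 a formal positive one. As drawn, from left to right, this step is a loss of dinitrogen from a 2,5-disubstituted tetrazole to a nitrile imine.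

The saddle point and the minima on both sides were optimised at B3LYP-D3(BJ)/def2-SVP in gas phase, and every other level is a single point on those geometries. What barrier does each level give for this one saddle point? What reaction energy belongs to each level? By how much does each barrier stand apart from the one at the level of the geometry?

Energies are given in electronic energy at B3LYP-D3(BJ)/def2-SVP in the gas phase, unless something else is named, and a barrier is counted from the minimum at the reactant end of the path. The step faces a 39.7 kcal/mol barrier in electronic energy above the minimum at the reactant end of the path at B3LYP-D3(BJ)/def2-SVP in the gas phase. The single points open with a 38.9 kcal/mol barrier in electronic energy above the minimum at the reactant end of the path at B3LYP/6-31G(d)//B3LYP-D3(BJ)/def2-SVP in the gas phase. Next comes a 39.0 kcal/mol barrier in electronic energy above the minimum at the reactant end of the path at B3LYP-D3(BJ)/6-31G(d)//B3LYP-D3(BJ)/def2-SVP in the gas phase. The third single point comes to a 36.3 kcal/mol barrier in electronic energy above the minimum at the reactant end of the path at B3LYP-D3(BJ)/def2-TZVP//B3LYP-D3(BJ)/def2-SVP in the gas phase. The fourth gives a 48.3 kcal/mol barrier in electronic energy above the minimum at the reactant end of the path at M06-2X/6-31G(d)//B3LYP-D3(BJ)/def2-SVP in the gas phase. The last single point yields a 46.9 kcal/mol barrier in electronic energy above the minimum at the reactant end of the path at ωB97X-D/6-311+G(d,p)//B3LYP-D3(BJ)/def2-SVP in the gas phase.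

Now the reaction energies, taken on the same structures and in the same sequence. The path has a reaction energy of 19.7 kcal/mol in electronic energy between the minima at the two ends of the path at B3LYP-D3(BJ)/def2-SVP in the gas phase. The first single point carries a reaction energy of 19.8 kcal/mol in electronic energy between the minima at the two ends of the path at B3LYP/6-31G(d)//B3LYP-D3(BJ)/def2-SVP in the gas phase. The second carries a reaction energy of 21.3 kcal/mol in electronic energy between the minima at the two ends of the path at B3LYP-D3(BJ)/6-31G(d)//B3LYP-D3(BJ)/def2-SVP in the gas phase. The third single point has a reaction energy of 14.1 kcal/mol in electronic energy between the minima at the two ends of the path at B3LYP-D3(BJ)/def2-TZVP//B3LYP-D3(BJ)/def2-SVP in the gas phase. The fourth has a reaction energy of 23.9 kcal/mol in electronic energy between the minima at the two ends of the path at M06-2X/6-31G(d)//B3LYP-D3(BJ)/def2-SVP in the gas phase. The last one has a reaction energy of 22.7 kcal/mol in electronic energy between the minima at the two ends of the path at ωB97X-D/6-311+G(d,p)//B3LYP-D3(BJ)/def2-SVP in the gas phase.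

That leaves the shifts of the barrier, level by level. For the first single point, set against B3LYP-D3(BJ)/def2-SVP, B3LYP/6-31G(d)//B3LYP-D3(BJ)/def2-SVP moves the barrier, counted from the minimum at the reactant end of the path, by 0.7 kcal/mol, which counts as about the same, both in electronic energy in the gas phase. For the second, set against B3LYP-D3(BJ)/def2-SVP, B3LYP-D3(BJ)/6-31G(d)//B3LYP-D3(BJ)/def2-SVP moves the barrier, counted from the minimum at the reactant end of the path, by 0.6 kcal/mol, which counts as about the same, both in electronic energy in the gas phase. For the third, set against B3LYP-D3(BJ)/def2-SVP, B3LYP-D3(BJ)/def2-TZVP//B3LYP-D3(BJ)/def2-SVP lowers the barrier, counted from the minimum at the reactant end of the path, by 3.3 kcal/mol, both in electronic energy in the gas phase. For the fourth, set against B3LYP-D3(BJ)/def2-SVP, M06-2X/6-31G(d)//B3LYP-D3(BJ)/def2-SVP raises the barrier, counted from the minimum at the reactant end of the path, by 8.7 kcal/mol, both in electronic energy in the gas phase. And for the last single point, set against B3LYP-D3(BJ)/def2-SVP, ωB97X-D/6-311+G(d,p)//B3LYP-D3(BJ)/def2-SVP raises the barrier, counted from the minimum at the reactant end of the path, by 7.2 kcal/mol, both in electronic energy in the gas phase.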